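`Fc1ccc([C@@H:9]2[CH2:3][CH:5]=[N:7]2)cc1`

C3-C9 breaks, C3-C5 rises to a double bond, N7-C9 rises to a double bond, and C5-N7 drops to a single bond. The drawn reactant is a four-membered ring holding one nitrogen atom, and the product is an open chain. Going round the ring, C9 is joined to C3 and to N7, C3 to C5, and C5 to N7. C3 is a methylene carbon, C5 carries one hydrogen, and C9 carries one hydrogen and the group that varies. That group is the only thing changed in this pair: the two reactions are `Fc1ccc([C@@H:9]2[CH2:3][CH:5]=[N:7]2)cc1>>Fc1ccc(/[CH:9]=[N:7]/[CH:5]=[CH2:3])cc1` and `Br[C@@H:9]1[CH2:3][CH:5]=[N:7]1>>Br/[CH:9]=[N:7]/[CH:5]=[CH2:3]`, with 4-fluorophenyl on C9 in the one and bromo on C9 in the other. The varied group is bound directly to C9, an atom that loses its bond to C3 in this step and whose bond to N7 gains double-bond character. In the product, C9 and C3 stand at the two ends of the chain, with N7 and C5 between them.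

Several questions are open. How high is the barrier with each group on C9? How far has C3-C9 come at each transition state? What charge does C9 carry there? Where does each step end?

For the energies below, the level is ωB97M-V/def2-TZVP//B3LYP-D3(BJ)/def2-SVP in the gas phase and the energies are given in electronic energy, unless something else is named; a barrier is counted from the reactant at its lowest located minimum. With the group on C9 exchanged, from the 4-fluorophenyl member to the bromo member the barrier in electronic energy above the reactant at its lowest located minimum at ωB97M-V/def2-TZVP//B3LYP-D3(BJ)/def2-SVP in the gas phase goes up by 3.4 kcal/mol, from 29.4 kcal/mol to 32.8 kcal/mol.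

The transition state of each member comes next. In what follows, by bond order is meant the Wiberg bond order in the IAO basis, by charge the IAO charge, at B3LYP-D3(BJ)/def2-SVP. In each member the breaking bond is C3-C9, the bond that joins the varied carbon to the methylene carbon, and the calculation finds that the two members are about the same in the share of its change in bond order that C3-C9 has made and the charge on C3, all at the transition state. Seen along the path from reactant to product, the transition state is central in both members.

C9 itself is the atom that carries the varied group. What charge stands on it in each member? The charge on C9 at the transition state of the 4-fluorophenyl member, 0.03 e, is more positive than that at the transition state of the bromo member, -0.03 e.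

The step ends in the open chain, `C=C/N=C/c1ccc(F)cc1` in the one member and `C=C/N=C/Br` in the other. For that end point, the reaction energy in electronic energy between the separate, relaxed molecules of the two sides at ωB97M-V/def2-TZVP//B3LYP-D3(BJ)/def2-SVP in the gas phase for the bromo member, -4.8 kcal/mol, is higher than that for the 4-fluorophenyl member, -9.6 kcal/mol.

A second pair of barriers remains for the reader to set beside the two already given: the barrier in electronic energy above the reactant at its lowest located minimum at B3LYP-D3(BJ)/def2-SVP in the gas phase for the bromo member, 29.4 kcal/mol, is higher than that for the 4-fluorophenyl member, 25.5 kcal/mol.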